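Read as drawn, `COC[C:4](c1ccoc1)=[O+:2][BH-:8](C)C>>COC[C@H:4](c1ccoc1)[O:2][B:8](C)C` carries a methoxymethyl group and a furan ring on C4, two methyl groups and a hydrogen, H8, on B8, and O2 between C4 and B8.

As drawn, from left to right, this step is a hydride shift from boron to carbon in the Lewis adduct of a borane and a carbonyl compound.

The reactant, `COC[C:4](=[O+:2][BH-:8](C)C)c1ccoc1`, is one neutral molecule with two formal charges: plus on O2, minus on B8. O2 is double-bonded to C4 and singly bonded to B8, and B8 has four bonds, to O2, to H8 and to the two methyl carbons. C4 has three neighbours: O2, the methylene carbon of the methoxymethyl group and a carbon of the furan ring. That ring is five-membered, with four carbons and one oxygen, and the ring carbon that carries the side chain is not next to the ring oxygen. The methylene carbon bears the methoxy group, so an ether oxygen stands two bonds from C4.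

Across the arrow, the bond H8-C4 forms, the bond B8-H8 breaks, and C4-O2 drops to a single bond. No atom enters or leaves the molecule. The product, `COC[C@@H:4]([O:2][B:8](C)C)c1ccoc1`, carries no formal charge. C4 now bears the former H8, O2, the methoxymethyl group and the furan ring, four different substituents, and the product is drawn with one defined configuration at that carbon. B8 now has three bonds, to O2 and to the two methyl carbons.

Counted from the reactant at its lowest located minimum: electronic energies, gas phase, geometries from B3LYP-D3(BJ)/def2-SVP throughout.

The barrier of this step: 11.4 kcal/mol at M06-2X/def2-TZVP; 11.9 kcal/mol at ωB97M-V/def2-TZVP; the move, +0.5 kcal/mol.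

The 120 steps of its class computed alike show 0.0 kcal/mol in the median for that change, eight of ten between -0.3 kcal/mol and +0.4 kcal/mol: this step lies over the upper end of that span.

A small median move, 0.0 kcal/mol: what counts on a next step of this class computed alike is the allowance, 0.4 kcal/mol around the barrier at M06-2X/def2-TZVP with the median added: it held in eight of ten or more of these steps.

For this step the sum is 11.4 kcal/mol and the barrier at ωB97M-V/def2-TZVP 11.9 kcal/mol: 0.5 kcal/mol apart, outside the allowance; taken as it is, the barrier at M06-2X/def2-TZVP misses that at ωB97M-V/def2-TZVP by 0.5 kcal/mol; this step is one of the 120 steps counted.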